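`CC(C)[C:6](/[CH:8]=[N:1]/C)=[C:3](C)[CH3:9]>>CC(C)/[C:6](=[CH:8]/[NH:1]C)[C:3](C)=[CH2:9]`

`C/[N:1]=[CH:8]/[C:6](C(F)(F)F)=[C:3](C)[CH3:9]>>C[NH:1]/[CH:8]=[C:6](/C(F)(F)F)[C:3](C)=[CH2:9]`

One class holds both reactions shown: taken from left to right as drawn, either one is a [1,5] sigmatropic shift of hydrogen from a methyl group, cis to the imine carbon and facing the lone pair of nitrogen, to the nitrogen of a 1-azadiene, giving a dienamine.

The single change between the two structures is the group on C6: an isopropyl group in the isopropyl member, a trifluoromethyl group in the trifluoromethyl member. On the left-hand side of each reaction stands an imine with an alkene attached: N1 carries a methyl group and is double-bonded to C8, C8 is singly bonded to C6, C6 is double-bonded to C3, and C3 carries another methyl group besides C9, the methyl group that holds H9. On the right-hand side of each stands a dienamine, with the former H9 on N1. In both members the H9-N1 bond forms and the H9-C9 bond breaks. C9-C3 rises to a double bond and C6-C8 rises to a double bond; C3-C6 drops to a single bond and C8-N1 drops to a single bond. The changed group is bonded directly to C6 on both sides, and C6 is itself an atom whose bonds change. C3 and C8 lie next to that carbon, and N1 and C9 each lie two bonds from it.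

Both reaction energies are defined alike: the difference between the reactant and the product, each at its lowest located minimum, with the left-hand side subtracted; the four reaction energies are computed at B3LYP-D3(BJ)/def2-SVP for the gas phase; reactants and products keep the structures optimised at B3LYP-D3(BJ)/def2-SVP, where their harmonic frequencies are computed as well; lower means more negative or less positive, and a lower member is named only where the two differ by more than 1.0 kcal/mol; each free energy is that of ideal gases at 1 atm and 298.15 K.

The isopropyl member's reaction energy in electronic energy amounts to 2.7 kcal/mol, the trifluoromethyl member's to -2.2 kcal/mol: the trifluoromethyl member is lower in reaction energy by 4.9 kcal/mol.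

In free energy the reaction energy of the isopropyl member is 5.1 kcal/mol and that of the trifluoromethyl member -0.8 kcal/mol: the trifluoromethyl member is lower in reaction energy by 5.9 kcal/mol.

Run the trifluoromethyl member's reaction forwards and the isopropyl member's backwards, on paper: the energy of that exchange is the trifluoromethyl member's reaction energy less the isopropyl member's.

As the kind of energy changes, the isopropyl member's reaction energy shifts by +2.4 kcal/mol, the trifluoromethyl member's by +1.4 kcal/mol: the difference goes from -4.9 kcal/mol to -5.9 kcal/mol, a change of 1.0 kcal/mol.

For this class the count runs over 146 pairs, which draw on 120 reactions: this change of the kind of energy shifts a reaction energy by 1.1 kcal/mol and the difference within a pair by 0.5 kcal/mol, median sizes; in eight pairs out of ten the difference changes by at most 0.9 kcal/mol; a lower member can be named in electronic energy in 95 pairs: in free energy the same member is lower in 80, the other in none, and the call is too close in 15; the pairs counted for the class include this pair.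

Looking ahead to the next pair of this class, take the difference as it stands in electronic energy and use that value in free energy: eight pairs out of ten stay within 0.9 kcal/mol; the lower member stays the lower in 80 of 95 pairs that can be ranked; for a single reaction energy the median shift is 1.1 kcal/mol: at least twice a difference's 0.5 kcal/mol; the counts compare one setting with the other and give no verdict on the harmonic treatment.

For this pair the rule is off by 1.0 kcal/mol, a miss outside the 0.9 kcal/mol that covers eight pairs in ten; the trifluoromethyl member stays the lower member, in electronic energy and in free energy.

How often such an estimate holds was counted on some computed cases of the class; for further cases it may hold less often.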